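`COC(=O)[c:9]1[n:4][n:1][n:5](-c2ccc(C(C)=O)cc2)[n:2]1`

Could you take me through this tetrazole step atom by atom, and tell me what carries over to a further step of its class?

Gladly, and we begin with the groups on the reacting atoms: the ring carbon C9 carries a methyl ester group, bonded through the carbonyl carbon of the ester, and the ring nitrogen N5 carries a benzene ring with an acetyl group para to N5. The whole step as drawn is `COC(=O)[c:9]1[n:4][n:1][n:5](-c2ccc(C(C)=O)cc2)[n:2]1>>COC(=O)[C:9]#[N+:2][N-:5]c1ccc(C(C)=O)cc1.[N:4]#[N:1]`. As drawn, from left to right, this step is a loss of dinitrogen from a 2-substituted tetrazole to a nitrile imine.

Take the left side. The reactant is one molecule with no formal charges, and its ring has five members, one carbon and four nitrogens. In ring order from C9 stand N4, N1, N5 and N2, and N2 is bonded back to C9. The three nitrogens N4, N1 and N2 carry no substituent.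

The right side holds two molecules. The small one is dinitrogen, made of N4 and N1 alone, and its N1-N4 bond is drawn as a triple bond. The large one is the nitrile imine, an open chain of C9, N2 and N5 with the two groups at its ends. In it, C9-N2 is drawn as a triple bond, N2 bears a formal positive charge and N5 a formal negative charge.

Two ring bonds are gone on the product side: C9-N4 breaks and N5-N1 breaks. C9 and N2 are neighbours in the ring, and N1 and N4 are too, so the product side has no bond between atoms that were apart.

Reaction energies are differences between the separate, relaxed molecules of the two sides; the geometries come from B3LYP-D3(BJ)/def2-SVP and stay the same at both levels; electronic energies in the gas phase are used throughout. For this step the calculation gives a reaction energy of 13.1 kcal/mol at B3LYP/def2-SVP and of 16.8 kcal/mol at B3LYP-D3(BJ)/def2-SVP, a shift of +3.7 kcal/mol. Over 274 counted steps of this class, the median shift is +3.6 kcal/mol and eight of ten fall between +2.9 kcal/mol and +4.3 kcal/mol; this step is among those counted and lies inside that span. Given a further step of the class, add 3.6 kcal/mol to the value at B3LYP/def2-SVP, and the result estimates its reaction energy at B3LYP-D3(BJ)/def2-SVP; the margin is 0.7 kcal/mol (how far the span above reaches from its median); the margin tells how well the one level can stand in for the other in this class, not how accurate either is. Applied to this step, the rule turns 13.1 kcal/mol into 16.7 kcal/mol (plus 3.6 kcal/mol), against 16.8 kcal/mol at B3LYP-D3(BJ)/def2-SVP; the difference, 0.1 kcal/mol, is inside the margin.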